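`C[Si](C)(C)C[C:7]1=[CH:2][C@H:8](C)[O:6]1>>C[Si](C)(C)C[C:7](/[CH:2]=[CH:8]/C)=[O:6]`

`C[C@H:8]1[CH:2]=[C:7](C(=O)C(F)(F)F)[O:6]1>>C/[CH:8]=[CH:2]/[C:7](C(=O)C(F)(F)F)=[O:6]`

The two reactions drawn here belong to one class: read from left to right, each is a four-electron ring opening of a 2H-oxete.

The (trimethylsilyl)methyl member and the trifluoroacetyl member differ in one thing: the group on C7. In the (trimethylsilyl)methyl member, C7 carries a methylene carbon bearing a silicon atom with three methyl groups. In the trifluoroacetyl member, C7 carries a carbonyl carbon bearing a trifluoromethyl group. Each reactant is a four-membered ring of one oxygen and three carbons, with one double bond in the ring. The ring runs O6, C7, C2, C8 and back to O6; C7 and C2 share the double bond, and C8 is a stereocentre carrying a methyl group and a hydrogen. In both reactions one bond breaks, O6-C8, and the ring opens. O6-C7 rises to a double bond, C2-C8 rises to a double bond, and C7-C2 drops to a single bond. The changed group sits on C7, which is bonded to O6, one end of the breaking bond. The (trimethylsilyl)methyl member gives an open-chain ketone with a trans double bond between C2 and C8. The trifluoroacetyl member gives an open chain with that trans double bond too, and its C7 carbonyl stands beside a second carbonyl group.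

Every barrier below is an electronic energy in the gas phase; each structure is the one optimised at B3LYP-D3(BJ)/def2-SVP, whatever the level of its energy; either member's barrier starts from the reactant at its lowest located minimum; a gap is called only where it is larger than 1.0 kcal/mol.

The barriers at B3LYP-D3(BJ)/def2-SVP are 22.3 kcal/mol for the (trimethylsilyl)methyl member and 23.4 kcal/mol for the trifluoroacetyl member; the gap is 1.1 kcal/mol, and the lower barrier is the (trimethylsilyl)methyl member's.

At ωB97M-V/def2-TZVP, the (trimethylsilyl)methyl member has a barrier of 25.0 kcal/mol and the trifluoroacetyl member one of 26.3 kcal/mol: the two lie 1.3 kcal/mol apart, and the (trimethylsilyl)methyl member has the lower barrier.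

The barriers move by +2.7 kcal/mol for the (trimethylsilyl)methyl member and by +2.9 kcal/mol for the trifluoroacetyl member between B3LYP-D3(BJ)/def2-SVP and ωB97M-V/def2-TZVP; taken as the trifluoroacetyl member's barrier less the (trimethylsilyl)methyl member's, the gap is +1.1 kcal/mol at B3LYP-D3(BJ)/def2-SVP and +1.3 kcal/mol at ωB97M-V/def2-TZVP, a move of 0.2 kcal/mol.

With 368 pairs of 264 reactions of this class counted, a gap moves by 0.3 kcal/mol in the median where a barrier moves by 3.5 kcal/mol (sizes alone), and by 1.5 kcal/mol or less in eight pairs of ten; where the gap is called at B3LYP-D3(BJ)/def2-SVP, in 296 pairs, the order holds at ωB97M-V/def2-TZVP in 279, turns in none and is too close to call in 17; this pair is one of those counted.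

With a further pair of the class in view, what the gap is at B3LYP-D3(BJ)/def2-SVP serves as the estimate at ωB97M-V/def2-TZVP, and 1.5 kcal/mol is what eight of ten keep within; a single barrier is another matter: its median move, 3.5 kcal/mol, is at least twice the gap's, 0.3 kcal/mol; none of these numbers says how accurate either level is.

The gap of this pair moves by 0.2 kcal/mol, which lies within the 1.5 kcal/mol of eight in ten; and the order stands: the lower barrier is the (trimethylsilyl)methyl member's at B3LYP-D3(BJ)/def2-SVP and at ωB97M-V/def2-TZVP.

How often such an estimate holds was counted on some computed cases of the class; for further cases it may hold less often.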